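I begin with what the forecaster could see, and what it could not. It had the structures, the two bonds that change and the setting of the calculation. It had no number from that calculation. I look at the same drawing. Here it is: `c1c[n:1]c2c(=O)[nH]c(n(c2n1)CCCCC)=O.c1cc(ccc1F)[CH2:6][Br:4]>>C(CCCC)n1c2c(c([nH]c1=O)=O)[n+:1]([CH2:6]c1ccc(cc1)F)ccn2.[Br-:4]`.

As drawn, the step is a halide displacement at carbon by the ring nitrogen of a pyridine-type heteroarene.

On the left I count two neutral molecules. One is a fused pair of six-membered rings with a pentyl chain on a ring nitrogen. N1 sits in the ring that carries no carbonyl group. The other molecule is a benzene ring with fluorine para to C6, and C6 bears Br4. On the right, N1 carries a formal positive charge and is bonded to C6. Bromide stands apart as an anion. So N1-C6 forms and C6-Br4 breaks.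

Now the forecast. The forecaster pictured N1 attacking C6 from the side opposite Br4. The forecaster reasoned that the separation of charge would raise the barrier. It judged N1 a poor nucleophile in an electron-poor ring. It argued that the nearby carbonyl group would raise the barrier further. It expected that poor nucleophile to push the transition state later. C6 was thought to work the other way. The forecaster reasoned that the benzene ring would stabilise a cation-like C6 and lower the barrier. It expected a transition state looser than for a methyl halide. The bond to bromine should be well stretched there, and the forming bond should stay clearly longer than in the product.

I turn to the calculation.

Both geometries and energies are those of the neural network potential OrbMol v2. Gas-phase electronic energy is meant, measured from the complex of the two partners, unless said otherwise.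

How high is this step? The calculation lands on a 44.4 kcal/mol barrier. The blind guess of 29.0 kcal/mol for the barrier was 15.4 kcal/mol too low. The path began from a single starting conformer.

Next I want the geometry and the bonds. Charges and Wiberg bond orders were computed with GFN2-xTB.

I look at the line through C6. The optimised structure shows N1-C6-Br4 at 167° at the saddle point.

Charge comes next. The substrate has given up charge at the saddle point, and the fluorobenzyl bromide has taken up charge at the transition state.

Now the breaking bond. The reactant has C6-Br4 of length 1.96 Å at the reactant end, and the saddle point has C6-Br4 of length 2.76 Å at the transition state. The forecast of 2.58 Å for C6-Br4 ended up 0.18 Å too short. I note a bond order of 0.15 for C6-Br4.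

Now the forming bond. I note a bond order of 0.64 for N1-C6. The product has N1-C6 at 1.52 Å in the path's last minimum. The saddle point has an N1-C6 separation of 1.78 Å in the transition state. The forecast of 2.02 Å for N1-C6 ended up 0.24 Å too long. The potential imitates ωB97M-V in def2-TZVPD.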